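What happens to the bonds in the reaction `[BH3-:7][NH3+:3].CC/[CH:8]=[N:9]/C>>[BH2:7][NH2:3].CC[CH2:8][NH:9]C`, and what barrier does this step have?

As drawn, from left to right, this step is a transfer of two hydrogens from an amine borane to an imine.

The bonds to be made are H3-N9 and H7-C8, and the bonds to be broken are H3-N3 and B7-H7. Alongside these four changes, C8-N9 drops to a single bond.

Two molecules stand on the left. The amine borane has two heavy atoms, B7 and N3, joined by a single bond. B7 bears three hydrogens, one of them H7, and carries a formal negative charge. N3 also bears three hydrogens, one of them H3, and carries a formal positive charge, so the molecule as a whole is neutral. In the imine, C8 bears one hydrogen and an ethyl group, while N9 bears a methyl group and no hydrogen. The two atoms are joined by a double bond, and neither carries a formal charge. The ethyl group, the methyl group and the two remaining hydrogens on each of B7 and N3 are untouched as drawn.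

H7 passes from B7 to C8, and H3 passes from N3 to N9. Each atom of the imine double bond therefore receives one hydrogen, and the boron end and the nitrogen end of the amine borane each give one up. The drawing shows no new bond between heavy atoms: only hydrogens change partners.

Two molecules stand on the right as well. In the boron compound, B7 and N3 each bear two hydrogens and no formal charge, with B7-N3 drawn single. The new bonds of the secondary amine are H7-C8 and H3-N9, so that C8 now bears two hydrogens and the ethyl group, and N9 bears one hydrogen and the methyl group.

Counted from the separated molecules; in this class two molecules meet at the saddle point; all at B3LYP-D3(BJ)/def2-SVP, geometries and harmonic frequencies too, as ideal gases at 298.15 K and 1 atm each.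

A Gibbs free energy of activation adds to the electronic barrier the changes in zero-point energy, thermal enthalpy and, times minus the temperature, entropy.

This reaction's barrier: 5.6 kcal/mol in electronic energy, 15.2 kcal/mol in free energy; the correction is +9.6 kcal/mol.

Two molecules become one unit at the saddle point, so free motion turns into vibration: the entropy term alone comes to +11.8 kcal/mol.

Four in five of 51 counted reactions of the class show a correction from +9.1 kcal/mol to +11.7 kcal/mol, median +10.0 kcal/mol; here it lies inside that range.

For a further reaction of the class: its electronic barrier plus 10.0 kcal/mol, margin 1.7 kcal/mol: enough in at least four of five counted reactions.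

Here: 5.6 kcal/mol plus 10.0 kcal/mol makes 15.6 kcal/mol, against 15.2 kcal/mol computed: 0.4 kcal/mol apart, inside the margin. This step's electronic barrier is better taken from ωB97M-V/def2-TZVP, which on the same geometries gives 12.7 kcal/mol.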